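What barrier and what transition state does the fragmentation of `[CH3:6][CH2:7][C:9](C)(N)[N:8]=[C:4](C)C` into `C/C(N)=N/C(C)C` and `C=C` have?

The forecaster thought of a retro-ene fragmentation in which the terminal methyl of the ethyl group would hand H6 to the imine carbon C4. The drawn reactant supports a reading of the atoms. C4 bears two methyl groups and is double-bonded to N8. N8 is joined to C9, which carries an amino group, a methyl group and the ethyl group, with C7 attached to C9 and H6 on C6. In the step C6-H6 breaks, C9-C7 breaks and C4-H6 forms, while C9-N8 rises to a double bond, C7-C6 rises to a double bond and C4-N8 drops to a single bond. The reacting atoms form a ring of six atoms.

The forecaster reasoned that the amino group would make the new carbon-nitrogen double bond part of an amidine and would stabilise the product side. It thought the ethyl group unactivated, with an ordinary alkyl hydrogen to move and a plain carbon-carbon single bond to break. The forecaster argued that the step would trade a carbon-carbon single bond and a carbon-hydrogen bond for a new carbon-hydrogen bond and a carbon-carbon pi bond. It concluded that the step would be uphill in electronic energy even with the amidine gain. The transition state should therefore be late. The hydrogen should sit closer to C4 than to C6. The forecaster judged that the amidine gain would trim the barrier only moderately.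

Turning to the calculation, what follows is electronic energy at B3LYP-D3(BJ)/def2-SVP in the gas phase wherever nothing else is named, with each barrier counted from the minimum at the reactant end of the path. The calculation gives a 53.1 kcal/mol barrier in electronic energy above the minimum at the reactant end of the path at B3LYP-D3(BJ)/def2-SVP in the gas phase. The blind forecast of 40.0 kcal/mol for the barrier in electronic energy above the minimum at the reactant end of the path at B3LYP-D3(BJ)/def2-SVP in the gas phase was 13.1 kcal/mol too low. The same path ends with a reaction energy in electronic energy between the minima at the two ends of the path at B3LYP-D3(BJ)/def2-SVP in the gas phase that comes to 14.0 kcal/mol. The path runs in one stage, and its saddle point has a single imaginary frequency of 1172i cm-1.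

Next comes the geometry of the moving hydrogen. The bond it leaves begins with C6-H6 measuring 1.10 Å at the reactant end of the path, and the saddle point has C6-H6 measuring 1.32 Å at the transition state. The forecast of 1.43 Å for C6-H6 was 0.11 Å too long. On the receiving side the saddle point has C4-H6 measuring 1.44 Å. The forecast of 1.38 Å for C4-H6 was 0.06 Å too short, which counts as a hit. C4-H6 at the transition state, 1.44 Å, is longer than C6-H6, 1.32 Å. The forecast that the hydrogen would sit closer to C4 than to C6 does not hold. The path closes with C4-H6 measuring 1.11 Å at the product end of the path. The carbon skeleton opens from C9-C7 measuring 1.55 Å at the reactant end of the path to C9-C7 measuring 2.31 Å at the transition state.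

For the electronic side of the saddle point, charges are IAO charges and bond orders are Wiberg bond orders in the IAO basis. The receiving carbon shows C4 with a charge of 0.18 e at the reactant end of the path and C4 with a charge of 0.08 e at the transition state. The moving hydrogen shows H6 with a charge of 0.12 e at the reactant end of the path and H6 with a charge of 0.13 e at the transition state. The three bonds of the transfer and the cleavage stand at a C6-H6 bond order of 0.52, a C4-H6 bond order of 0.38 and a C9-C7 bond order of 0.32. The three remaining bonds of the ring stand at a C7-C6 bond order of 1.42, a C9-N8 bond order of 1.46 and a C4-N8 bond order of 1.33.

How far has each bond come? C4-H6 has covered 42% of the way to its product bond order, and C6-H6 has covered 46% of the way to its product bond order. C9-C7 has covered 67% of the way to its product bond order. The saddle point carries a synchronicity of 0.85 at the transition state. The three forming and breaking bonds have made 51% of their change in bond order on average at the transition state. The blind forecast that the transition state would be late does not hold: the saddle point is central. This step's barrier is better taken from ωB97M-V/def2-TZVP, which on the same geometries gives 60.6 kcal/mol.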